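A forecaster of this step had the structures and the bonds that change in view, and it saw no number of any calculation. The reaction as drawn is `C1[C@@H](CCN1[c:5]1cc(n[c:6](N(C)C(C)C)[cH:8]1)N)NC.[CH3:1]>>[C:6]1([C@H:8]([C:5](N2C[C@H](NC)CC2)=CC(=N1)N)[CH3:1])N(C)C(C)C`. The drawing shows an addition of a small carbon radical to a ring carbon of a six-membered aromatic ring. The substrate carries a six-membered ring with one ring nitrogen. In that ring C5 bears the nitrogen of the five-membered ring, C6 bears the methyl isopropyl amino group, and C8 lies between them with one hydrogen. The C8-C1 bond forms, and C5-C8 and C6-C8 drop to single bonds. The drawn product places the unpaired electron on C6.

The forecaster reasoned that the new bond would form at the cost of the ring's aromatic character. It judged the methyl radical to be nearly neutral, and it expected little polar help from the three amino groups. High electron density at C8 might help slightly. The forecaster thought that spin on the amino nitrogen at C6 and on the ring nitrogen should lower the barrier a little, but it was mistaken about the ring nitrogen, which is meta to C8 and so does not share the unpaired electron by resonance. Against this, the two flanking amino groups might hinder attack at C8, and the branched group on C6 might need to twist. Loss of donor conjugation on addition should also cost energy. The forecaster concluded that these effects would roughly cancel, so that the barrier should lie close to that of benzene. The forecaster expected a long forming bond at the transition state, like those of methyl additions to aromatic rings.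

Now the calculation. Energies are gas-phase electronic energy, measured from the isolated molecules. OrbMol v2 (a neural network potential) supplied energies and coordinates. The step comes with a -14.0 kcal/mol reaction energy, between the separated, relaxed molecules of both sides. For the step as drawn, the calculation returns a barrier of 6.6 kcal/mol. The blind guess of 10.0 kcal/mol for the barrier was 3.4 kcal/mol too high. The barrier rests on a single initial conformer.

The geometry comes next, with the ring bonds at C8. One of them shows C6-C8 measuring 1.40 Å at the path's start, a C6-C8 distance of 1.43 Å at the transition state and a C6-C8 distance of 1.51 Å at the product end of the path. The other shows C5-C8 of length 1.40 Å at the start of the path, a C5-C8 distance of 1.43 Å in the transition state and a C5-C8 distance of 1.51 Å at the product end of the path. The new bond shows C8-C1 at 1.55 Å at the path's end and a C8-C1 distance of 2.15 Å in the transition state. The forecast of 2.29 Å for C8-C1 turned out 0.14 Å too long. The potential approximates ωB97M-V with def2-TZVPD. The energy of the separated reactants was raised by four tenths of a kcal/mol, to match DFT on related steps.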